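The bonds to be made in `C[N-:4][N+:2]#[C:7]C(F)(F)F.COC(=O)[C:1]#[N:6]>>COC(=O)[c:1]1[n:4](C)[n:2][c:7](C(F)(F)F)[n:6]1` are C7-N6 and N4-C1, and none breaks. The step drawn here, read from left to right, is a 1,3-dipolar cycloaddition of a nitrile imine to a cyano group. The nitrile imine `C[N-:4][N+:2]#[C:7]C(F)(F)F` is a chain of three reacting atoms: C7, N2 and N4. Its terminal N4 bears a methyl group and the formal negative charge. The central N2 bears the formal positive charge and is joined to N4 by a single bond and to C7 by a triple bond, and C7 carries a trifluoromethyl group. In the partner `COC(=O)[C:1]#[N:6]`, C1 is joined to N6 by a triple bond and carries the methyl ester group through its carbonyl carbon. The carbon end of the chain meets N6, and the nitrogen end meets C1. C7-N2 and N6-C1, both triple as drawn in the reactants, become ring bonds. The product `COC(=O)[c:1]1[n:6][c:7](C(F)(F)F)[n:2][n:4]1C` holds a new five-membered ring of three nitrogens and two carbons, with no formal charge left: N4 now bears the methyl group and is bonded to C1, C1 bears the ester group, and C7 bears the trifluoromethyl group and is bonded to N6. Gas phase, electronic energies, barriers from the separated molecules; the geometries come from B3LYP-D3(BJ)/def2-SVP. This step's barrier is 2.2 kcal/mol at B3LYP-D3(BJ)/def2-SVP and 7.1 kcal/mol at ωB97M-V/def2-TZVP: it moves by +4.9 kcal/mol. Computed alike, 48 steps of its class show a median move of +3.8 kcal/mol; eight of ten moves range from +2.6 kcal/mol to +4.9 kcal/mol: this step lies at the upper edge of that span. In eight of ten or more of these steps the class's median, added to the barrier at B3LYP-D3(BJ)/def2-SVP, gave the barrier at ωB97M-V/def2-TZVP to within 1.2 kcal/mol: on a next step of the class computed alike allow for that much. With no median added, this step's two barriers, 2.2 kcal/mol and 7.1 kcal/mol, are 4.9 kcal/mol apart; the sum comes to 6.0 kcal/mol with the median, 1.1 kcal/mol away: within the allowance. This step is itself among the 48 steps counted.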